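What could the forecaster see, and what could it not? It had the structures, the bonds that change, the level, the medium and the question before it, and no number of the calculation. The structures come first: `CC/[CH:6]=[N+:4](/C)[CH2-:7].CO/[CH:5]=[CH:9]/C>>CC[C@@H:6]1[N:4](C)[CH2:7][C@@H:9](C)[C@@H:5]1OC`.

As drawn, from left to right, this step is a 1,3-dipolar cycloaddition of an azomethine ylide to an alkene.

Partner A is `[CH2-:7]/[N+:4](C)=[CH:6]\CC`, which bears N4, C6 and C7, and partner B is `C/[CH:9]=[CH:5]/OC`, which bears C5 and C9. What can be read off the drawing? In partner A, N4 stands between C6 and C7 and carries a methyl group. C6 bears an ethyl group, and C7 is a bare methylene end. In partner B, a double bond joins C5 and C9. C5 bears the methoxy group and C9 bears a methyl group. Two bonds form, C6-C5 and C7-C9, and they close a five-membered ring that holds N4. C5-C9 drops to a single bond, and so does C6-N4.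

Three questions stand open: how high the barrier stands, how long the two forming bonds are at the transition state, and what that transition state looks like. A drawing answers none of them, so the forecaster had to reason.

The forecaster reasoned that partner A and partner B would both be electron-rich. It reasoned that the orbital gap between them should be large. The forecaster expected a further entropic cost from bringing two molecules together. From these two costs the forecaster inferred a single figure for the barrier in free energy. The forecaster pictured C7 as open and charged, and it pictured C9 as the seat of the density pushed there by the methoxy group. The forecaster concluded that C7-C9 should be the shorter of the two forming distances. The ethyl group on C6 and the methoxy group on C5 should leave C6-C5 longer. The forecaster judged that the transition state would be central, since the mismatch between the partners should push the saddle point toward the product side.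

Now the test, beginning with the height of the barrier. What follows is free energy (harmonic, 1 atm) at M06-2X/def2-TZVP on geometries from B3LYP-D3(BJ)/def2-SVP in the gas phase, with each barrier counted from the separated molecules, wherever nothing else is named. The path computed for this step runs through the endo saddle point, though the exo one is lower in energy. Endo and exo go by the alkene's methyl group here, and not by its ether group. What does each partner pay at the saddle point? The electronic distortion energy of partner A at B3LYP-D3(BJ)/def2-SVP in the gas phase, 10.0 kcal/mol, and that of partner B, 9.8 kcal/mol, are about the same. The 10.0 kcal/mol of electronic energy to distort partner A, the 9.8 kcal/mol of electronic energy to distort partner B and the electronic interaction energy of -16.3 kcal/mol between them add up to the barrier of 3.5 kcal/mol in electronic energy above the separated molecules at B3LYP-D3(BJ)/def2-SVP in the gas phase.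

Does the barrier in free energy depend on the method chosen? On the geometries optimised at B3LYP-D3(BJ)/def2-SVP, the saddle point's and those of the minima on both sides, the barrier in free energy (harmonic, 1 atm) above the separated molecules in the gas phase comes to 18.6 kcal/mol at B3LYP-D3(BJ)/def2-SVP, 23.0 kcal/mol at B3LYP-D3(BJ)/def2-TZVP, 23.2 kcal/mol at ωB97M-V/def2-TZVP, 24.3 kcal/mol at ωB97X-D/def2-TZVP and 23.4 kcal/mol at M06-2X/def2-TZVP. The blind forecast of 25.0 kcal/mol for the barrier in free energy (harmonic, 1 atm) above the separated molecules at M06-2X/def2-TZVP//B3LYP-D3(BJ)/def2-SVP in the gas phase was 1.6 kcal/mol too high, which counts as a hit.

What lies at the far end of the path? Past the saddle point comes a reaction energy that comes to -42.9 kcal/mol between the separate, relaxed molecules of the two sides, in free energy (harmonic, 1 atm) at M06-2X/def2-TZVP//B3LYP-D3(BJ)/def2-SVP in the gas phase.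

Next, the distances. The optimised structure has a C6-C5 distance of 2.62 Å at the transition state. The forecast of 2.45 Å for C6-C5 was 0.17 Å too short. At the methylene end, the saddle point has a C7-C9 distance of 2.31 Å. The forecast of 2.15 Å for C7-C9 was 0.16 Å too short. Side by side, C6-C5 at the transition state, 2.62 Å, is longer than C7-C9, 2.31 Å. For scale, the closed ring has a C6-C5 distance of 1.55 Å at the product end of the path and a C7-C9 distance of 1.53 Å.

Distances alone give no measure of bonding, and the last question needs one. By bond order is meant the Wiberg bond order in the IAO basis, by charge the IAO charge, at B3LYP-D3(BJ)/def2-SVP. The two forming bonds show a C6-C5 bond order of 0.25 at the transition state and a C7-C9 bond order of 0.31. Among the bonds already present, the calculation has a C6-N4 bond order of 1.28, a C7-N4 bond order of 1.31 and a C5-C9 bond order of 1.55.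

Has charge passed between the partners by this point? Partner A has given up 0.09 e of charge at the transition state, and partner B has taken up 0.09 e of charge at the transition state.

How far have the new bonds come? C6-C5 stands at 25% of its change in bond order at the transition state, and C7-C9 stands at 30% of its change in bond order. On average the two forming bonds stand at 27% of their change in bond order. How does the whole change unfold? Along the path the bonds change in one stage, with a synchronicity of 0.91 at the transition state. The blind forecast that the transition state would be central does not hold: this is an early transition state.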